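`CC(=O)[N-:2]/[N+:1](C)=[N:4]/C1CC1.Br[C:3]#[CH:8]`

Notes to self on this one. On the left, N2 carries the acetyl group and a formal minus charge. Next to it stands N1, with a methyl group and a formal plus charge. N1 is double-bonded to N4, and N4 carries the cyclopropyl group. So the three nitrogens make an open chain with N1 in the middle. The partner is small: C3 carries bromine, C8 carries hydrogen, and C3 and C8 are joined by a triple bond. The reaction as drawn is `CC(=O)[N-:2]/[N+:1](C)=[N:4]/C1CC1.Br[C:3]#[CH:8]>>CC(=O)[N:2]1[N:1](C)[N:4](C2CC2)[C:3](Br)=[CH:8]1`. The step drawn here, read from left to right, is a 1,3-dipolar cycloaddition of an azimine to an alkyne.

Reading the drawing: two bonds form, N4-C3 and N2-C8. N2 and N4 are the two ends of the nitrogen chain, so each end of the chain gets joined to one alkyne carbon. N4-N1 drops to a single bond. C3-C8 is drawn triple on the left and double on the right. Nothing leaves: every atom of both reactants is still there on the right, no hydrogen moves, and the acetyl, methyl and cyclopropyl groups stay on the nitrogens that carried them. The formal charges are gone from the right-hand drawing. The product holds a five-membered ring. Walking round it from N2 gives N1, N4, C3, C8 and back to N2. Bromine ends up on the ring carbon bonded to N4, and hydrogen on the ring carbon bonded to N2, the nitrogen with the acetyl group.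

The path has a single stage. Energies come in now. Unless something else is named, an energy here is an electronic energy at B3LYP-D3(BJ)/def2-SVP in the gas phase, and a barrier is counted from the complex of the two partners. The charges are IAO charges and the bond orders are of Wiberg's kind, in the IAO basis. The pairs to watch are N4 with C3 and N2 with C8. At 4% of the stretch of the path in which the bonds change the electronic energy at B3LYP-D3(BJ)/def2-SVP in the gas phase is 10.4 kcal/mol above the complex of the two partners, with N4-C3 at 2.69 Å (bond order 0.06), N2-C8 at 2.44 Å (0.09).

Where does the transition state lie? The transition state comes at 37% of the stretch of the path in which the bonds change. How far have the bond changes come there? Judged by how far the bond changes have come at the transition state, 26% on average (under 40% early, over 60% late), the transition state is early; the per cent of the stretch says where it lies on the way, which is another measure. How high does the energy stand at that transition state? The climb comes out as a barrier of 15.4 kcal/mol in electronic energy above the complex of the two partners at B3LYP-D3(BJ)/def2-SVP in the gas phase, and as a barrier of 19.3 kcal/mol in electronic energy above the complex of the two partners at ωB97M-V/def2-TZVP//B3LYP-D3(BJ)/def2-SVP in the gas phase.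

Back to N4-C3 and N2-C8: at 74% of the stretch of the path in which the bonds change the electronic energy at B3LYP-D3(BJ)/def2-SVP in the gas phase is 4.5 kcal/mol below the complex of the two partners, with N4-C3 at 1.86 Å (bond order 0.71), N2-C8 at 1.70 Å (0.82). The point at 74% of that stretch is not the path's end: its energy stands 47.6 kcal/mol above the minimum at the product end of the path. The calculation gives a reaction energy of -52.1 kcal/mol in electronic energy between the minima at the two ends of the path at B3LYP-D3(BJ)/def2-SVP in the gas phase.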